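`COC(=O)[C:3](C#N)=[N+:1]=[N-:2].COC(=O)[CH:5]=[CH2:9]`

Bonds to make: C3-C5 and N2-C9, in `COC(=O)[C:3](C#N)=[N+:1]=[N-:2].COC(=O)[CH:5]=[CH2:9]>>COC(=O)[C@:3]1(C#N)[N:1]=[N:2][CH2:9][C@@H:5]1C(=O)OC`. No bond breaks outright. C3-N1 drops to a single bond, and C5-C9 drops to a single bond. N1-N2 is drawn double on both sides of the arrow, so I leave it alone here.

Now the partners, atom by atom. In `COC(=O)[C:3](C#N)=[N+:1]=[N-:2]`, C3 carries an ester group and a cyano group and is joined by a double bond to N1, which bears the formal plus. N2 is the terminal nitrogen and bears the formal minus. In `[CH2:9]=[CH:5]C(=O)OC`, C5 carries the other ester group and one hydrogen, and C9 is the methylene end.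

So each partner brings two ends: C3 and N2 on one side, with N1 between them, and C5 and C9 on the other. The atom map pairs them up: C3 meets C5, the carbon with the ester group, and the terminal nitrogen N2 meets the methylene end C9. Both new bonds belong to the same step, and at the saddle point the reacting atoms form a ring of five atoms.

Walking round the product `COC(=O)[C@H:5]1[CH2:9][N:2]=[N:1][C@@:3]1(C#N)C(=O)OC`: C3 to N1, N1 to N2, N2 to C9, C9 to C5, C5 back to C3. Nothing leaves, both nitrogens stay, no hydrogen moves, and the formal charges are gone. C3 now holds four different groups: the cyano group, an ester group, N1 and C5. C5 holds its hydrogen, its ester group, C3 and C9, so the two ester groups end up on neighbouring ring atoms. C9 keeps its two hydrogens. The cyano group and both ester groups come through unchanged as drawn.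

What is left to pin down: how high is this saddle point?

Energies are electronic, at B3LYP-D3(BJ)/def2-SVP; the barrier is counted from the complex of the two partners; each number in a solvent rests on single points at the gas-phase geometries and is set against the gas phase; 0.5 kcal/mol or less counts as about the same. The calculation finds a barrier of 22.9 kcal/mol in the gas phase. With the conductor-like model, acetonitrile raises the barrier by 0.5 kcal/mol; toluene raises it by 0.3 kcal/mol: both count as about the same as in the gas phase. With SMD, acetonitrile lowers the barrier by 0.1 kcal/mol; toluene leaves it unchanged to the tenth of a kcal/mol: both count as about the same as in the gas phase. For acetonitrile SMD leaves the barrier 0.6 kcal/mol below the conductor-like model's, the larger of the two gaps between the models. Charges are IAO charges. The labelled atoms are C3, N1 and N2 of the diazo unit and C5 and C9 of the carbon-carbon double bond: C3-C5 and N2-C9 form there, C3-N1 and C5-C9 drop to single bonds, and N1-N2 is drawn double on both sides. Signs aside, the labelled atoms bear 0.25 e less charge at the transition state than at the reactant end of the path. In every 100 of the 7,221 steps computed alike whose labelled atoms bear over 0.10 e less charge, signs aside, at the transition state, acetonitrile in the conductor-like model lowers the barrier in 31, raises it in 32 and leaves it about the same in 37: this step belongs to the 37 with about the same barrier; in SMD acetonitrile leaves this step's barrier about the same.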